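The azide `N#CC[N:4]=[N+:5]=[N-:7]` has a methylene bearing a cyano group on N4, one end of the nitrogen chain N4, N5, N7, and the alkyne `COC[C:3]#[CH:8]` has a methylene bearing a methoxy group on C3 and a bare hydrogen on C8. The product as drawn is `COC[c:3]1[n:7][n:5][n:4](CC#N)[cH:8]1`. The step drawn here, read from left to right, is a 1,3-dipolar cycloaddition of an azide to an alkyne.

In the azide, N5 carries the formal plus charge and the terminal nitrogen N7 the formal minus charge, while N4 carries none and is the one nitrogen with a carbon substituent. The triple bond of the alkyne joins C3 and C8, and C8 is its terminal carbon. Two bonds form: N4-C8 joins the substituted azide nitrogen to the alkyne carbon that bears the hydrogen, and N7-C3 joins the terminal azide nitrogen to the alkyne carbon that bears the methoxymethyl group. The product is a five-membered ring of three nitrogens and two carbons, with no formal charge on any atom. In that ring, C8 with its hydrogen stands between the two substituted ring atoms, N4 and C3.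

Every barrier here is an electronic energy at B3LYP-D3(BJ)/def2-SVP; every structure stays as optimised in the gas phase; a solvent model changes the energy alone; as its zero a barrier has the separated molecules. For this step the calculation gives a barrier of 12.0 kcal/mol in the gas phase and of 13.7 kcal/mol in a conductor-like polarizable continuum model of acetonitrile: a change of +1.7 kcal/mol. Taking the 486 counted steps of the class together, the median shift of the barrier is +2.0 kcal/mol; eight of ten lie between +1.0 kcal/mol and +3.1 kcal/mol; this step is one of the counted; it lies within that span. If a further step of this class is in question, its barrier in the gas phase plus 2.0 kcal/mol stands for the one in the conductor-like model of acetonitrile; the margin that goes with the estimate is 1.1 kcal/mol, the farthest that the span runs from its median; the margin takes up the spread of the shift: how near a continuum model comes to a real solvent is another matter; with 1.1 kcal/mol of margin on 2.0 kcal/mol, eight cases of ten share the sign of the shift, while its size runs from +1.0 kcal/mol to +3.1 kcal/mol. Worked through for this step, 12.0 kcal/mol plus 2.0 kcal/mol equals 14.0 kcal/mol; in the conductor-like model of acetonitrile the calculation finds 13.7 kcal/mol; the two lie 0.3 kcal/mol apart, inside the margin; with nothing added the gap would be 1.7 kcal/mol.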